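Student: How do I think through this step from the drawing alone: `c1(c(C(c2c(cc(OC)c([c:7]2[O-:6])-c2n(ncc2)C)OC)=O)cc(cc1)Cl)Cl.[CH3:4][Cl:3]>>c1(cc(c(Cl)cc1)C(=O)c1c(OC)cc(OC)c(-c2ccnn2C)[c:7]1[O:6][CH3:4])Cl.[Cl-:3]`?

Tutor: Let us take it slowly, and look at the reacting atoms before anything else. O6 bears the formal negative charge and is bonded to the ring carbon C7. One ring neighbour of C7 carries the methylated pyrazole ring. The other ring neighbour carries the ketone carbonyl, whose far side is a phenyl ring with two chlorines. C4 is a methyl carbon: it has three hydrogens, and Cl3 is its only other substituent.

The drawing shows a displacement of halide from an alkyl halide by an aryloxide.

One bond forms, O6-C4, and one breaks, C4-Cl3. In the products, O6 carries the methyl group and the formal negative charge stands on Cl3 as chloride. The drawing leaves several questions open. How long are the two bonds at the transition state? How do O6, C4 and Cl3 line up there? Which partner gives electrons? How high is the barrier, and where does the step finish?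

Take the lengths. The calculated transition state has 1.89 Å for O6-C4 and 2.38 Å for C4-Cl3 at the saddle. For comparison, the calculation returns C4-Cl3 of length 1.80 Å at the reactant end of the path and an O6-C4 distance of 1.45 Å at the product end.

How do the three atoms line up? The computed structure shows O6-C4-Cl3 at 174° at the saddle point.

Now ask how far each bond has changed. Here, bond orders (Wiberg) and charges come from GFN2-xTB. The calculation returns O6-C4 with a bond order of 0.48 at the saddle and C4-Cl3 with a bond order of 0.38.

O6 has one more bond, the one to the ring, drawn single on both sides of the equation. Beside the other two stands C7-O6 with a bond order of 1.25.

Which partner gives electrons, then? In the calculation, the substrate has given up charge at the saddle point, and the chloromethane has taken up charge at the transition state.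

That leaves the energies, the last two questions on our list.

Behind the geometries and energies stands a neural network potential, OrbMol v2.

For everything below, barriers count from the separated molecules, as gas-phase free energy (low modes after Grimme, 298 K, 1 atm), if nothing else is said.

The computation yields a barrier of 22.8 kcal/mol. The path started from one starting conformer.

For the step as a whole, it finds a reaction energy of 12.5 kcal/mol between the isolated, relaxed molecules of the two sides. The potential approximates ωB97M-V/def2-TZVPD. The uphill reaction energy belongs to the gas phase, where nothing solvates the small halide ion; in a polar solvent such an alkylation as a rule runs downhill.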